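How far along its path does the saddle point of this step lie, and does it stand where the others of its class stand?

Let us begin at the reactant end of the path, where no bond has started to change and the two molecules are still the ones on the left of this line: `C[C:9](=[O:6])[C:3](c1ccncc1)=[C:10]=[O:2].C[C:1]#[C:7]C>>C[c:9]1[o:6][c:1](C)[c:7](C)[c:10](=[O:2])[c:3]1-c1ccncc1`. The step drawn here, read from left to right, is a [4+2] cycloaddition of an alpha-oxoketene with an alkyne to a 4H-pyran-4-one.

Take the oxoketene. Its chain runs from a methyl group to C9, which carries the carbonyl oxygen O6, then on to C3, and then to C10, which carries O2. C3 is doubly bonded to C10, and C10 is doubly bonded to O2, so C10 is the central carbon of the ketene unit and has no substituent of its own. C3 also bears a pyridine ring, attached through the ring carbon opposite the ring nitrogen. The four atoms O6, C9, C3 and C10 make an open chain, with the carbonyl oxygen at one end and the ketene carbon at the other.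

The alkyne is small. C1 and C7 are joined by a triple bond, and each of them carries a methyl group and nothing else.

Now read across to the right of the line. Two new bonds form, O6-C1 and C10-C7, and no bond breaks outright. O6 at one end of the chain ends up joined to C1, and C10 at the other end ends up joined to C7. That closes a six-membered ring, which runs through O6, C1, C7, C10, C3 and C9.

The remaining changes lie inside that ring. C9-C3 rises to a double bond, O6-C9 drops to a single bond, C3-C10 drops to a single bond, and C1-C7, a triple bond on the left, drops to a double bond.

In the product, O6 stands between C9 and C1, and the carbonyl carbon C10 stands between C7 and C3, with O2 still on it. The pyridine ring sits on C3, next to C10. Methyl groups sit on C9, C1 and C7, so the methyl group on C1 is next to O6 and the methyl group on C7 is next to C10.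

Counted from the complex of the two partners, the energies are electronic, at B3LYP-D3(BJ)/def2-SVP in the gas phase; how far a bond has come is measured by the share made of its change in Wiberg bond order from end to end of the path. The step has a barrier of 21.1 kcal/mol and a reaction energy of -56.5 kcal/mol. The saddle point in numbers: O6-C1 2.38 Å (bond order 0.11) and C10-C7 1.91 Å (bond order 0.44). There the two forming bonds have come 26% of their way on the mean; in its class, 102 steps computed alike, the median is 24% and eight of ten lie between 15% and 27%: this step lies at the upper edge of that span, within a point of its end. Cut in two at their median reaction energy, -58.8 kcal/mol, these steps part so: the more downhill half has its saddle points at a median of 21%, the other half at 26%: in this class the bonds have come less far at the saddle points of the more downhill steps; this step is of the less downhill half. Three classes, computed alike and ordered by their median reaction energies, each with that median and, behind it, the median of how far the bonds have come at its saddle points: this step's class, 102 steps: -58.8 kcal/mol, 24%; a transfer of two hydrogens from formic acid to an imine, drawn as one step, 75 steps: -19.4 kcal/mol, 50%; a 1,3-silyl shift of an allylsilane, 45 steps: +4.2 kcal/mol, 52%. Of every 100 steps of this step's class 0 have the bond in O6-C1's place further along at the saddle point, 81 the one in C10-C7's place, and in 19 the two are level or no call can be made; in this step C10-C7 is the further along. In this step's class the bonds have come within 9 points of the class's median in eight of ten or more of the steps: so much to allow for on a next step of the class; less far the more downhill that next step is.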